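The forecaster had the drawing in front of it: `CO[C@H]1[C@@H](C)[C@H:5]2[N:7]=[N:3][C@@H:9]1[CH:4]=[N:2]2>>CO[C@H]1[C@@H](C)[CH:5]=[N:2][CH:4]=[CH:9]1.[N:3]#[N:7]`. It saw the structures, the bonds that change, the level and the medium, and no number from the calculation. As drawn, from left to right, this step is a retro-Diels-Alder loss of dinitrogen from the bridged adduct of an azine and an alkene or allene.

Reading the reactant is plain work. C5 and C9 are the bridgeheads, and three bridges run between them: N7 and N3 joined by a double bond, N2 and C4 joined by a double bond, and a saturated pair of carbons carrying the methoxy and methyl groups. C9-N3 and N7-C5 break, and N3 and N7 leave as dinitrogen. What stays behind is a six-membered ring holding C5, N2, C4, C9 and the two saturated carbons. In that ring C5-N2 rises to a double bond, C9-C4 rises to a double bond, and N2-C4 drops to a single bond, while in the leaving pair N3-N7 rises to a triple bond.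

The forecaster judged that a weak azo link giving way to free dinitrogen and a conjugated ring would release a great deal of energy. The forecaster concluded that so strongly driven a step should pass its transition state early. The forecaster reasoned that electron deficiency at C9 would spread into the double bond to C4. Less help was expected for C5 from the lone pair of N2. C9-N3 should therefore be the longer of the two at the transition state, with N7-C5 stretched less. The forecaster judged the cost from the way azo-bridged rings of this kind lose dinitrogen on mild heating.

Now to the calculation. For the energies, here the level is ωB97X-D/def2-TZVP//B3LYP-D3(BJ)/def2-SVP in the gas phase, energies are told in free energy (harmonic, 1 M) and a barrier is measured from the reactant at its lowest located minimum, save where something else is named. The calculation gives an 8.6 kcal/mol barrier in free energy (harmonic, 1 M) above the reactant at its lowest located minimum at ωB97X-D/def2-TZVP//B3LYP-D3(BJ)/def2-SVP in the gas phase. The blind forecast of 25.0 kcal/mol for the barrier in free energy (harmonic, 1 M) above the reactant at its lowest located minimum at ωB97X-D/def2-TZVP//B3LYP-D3(BJ)/def2-SVP in the gas phase proved 16.4 kcal/mol too high. For the step as a whole there is a reaction energy that comes to -48.9 kcal/mol in free energy (harmonic, 1 M) between the separate, relaxed molecules of the two sides at ωB97X-D/def2-TZVP//B3LYP-D3(BJ)/def2-SVP in the gas phase.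

Next comes the geometry of the saddle point. The path runs in one stage, through a structure with a single imaginary frequency of 497i cm-1. Take the bond at C9 now. The path starts with a C9-N3 distance of 1.51 Å at the reactant end of the path and arrives at a C9-N3 distance of 1.86 Å at the transition state. The forecast of 2.20 Å for C9-N3 proved 0.34 Å too long. The bond at C5 is the other one to check. Here the path starts with an N7-C5 distance of 1.51 Å at the reactant end of the path and arrives at an N7-C5 distance of 1.78 Å at the transition state. The forecast of 2.05 Å for N7-C5 proved 0.27 Å too long. Side by side, C9-N3 at the transition state, 1.86 Å, is longer than N7-C5, 1.78 Å.

Now a second measure of the same bonds: charges are IAO charges and bond orders are Wiberg bond orders in the IAO basis, at B3LYP-D3(BJ)/def2-SVP. The two bonds on their way out appear as C9-N3 with a bond order of 0.56 at the transition state and N7-C5 with a bond order of 0.60. The leaving pair of nitrogens shows N3-N7 with a bond order of 2.34. Inside the ring the calculation has C9-C4 with a bond order of 1.25, C5-N2 with a bond order of 1.26 and N2-C4 with a bond order of 1.58. Turning to the motion over the saddle point, C9-N3 makes up 55% of the stretching of the two breaking bonds in the imaginary mode, and N7-C5 makes up 45% of the stretching of the two breaking bonds in the imaginary mode. The balance between the two comes to a synchronicity of 0.93 at the transition state, and at the transition state, C9-N3 and N7-C5 are about equally far along. C9-N3 has made 40% of its change in bond order at the transition state, and N7-C5 has made 35% of its change in bond order. On average the two breaking bonds stand at 38% of their change in bond order. The blind forecast that the transition state would be early holds: this is an early transition state.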